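What can be read off the drawing before any number is asked for? The reactant `CN(C)[CH2:3][CH:7]=O` carries a dimethylamino group on C3, and C3 is joined directly to the formyl carbon C7, which bears the carbonyl oxygen and the hydrogen H7. C3 holds the hydrogen H3. In labelled form the step is `CN(C)[CH2:3][CH:7]=O>>CN(C)[CH:3]=[C:7]=O.[H][H]`. C3-H3 breaks, C7-H7 breaks, and H3-H7 forms as a new bond, so a molecule of dihydrogen leaves. C3-C7 rises to a double bond, and what remains is the amino ketene `CN(C)[CH:3]=[C:7]=O`. The reacting atoms at the transition state form a ring of four atoms, namely C3, H3, H7 and C7.

What would one expect from these structures alone? The forecaster reasoned that a four-centre loss of dihydrogen should be very costly, since both bonds to hydrogen would have to be given up while the new bonds would still return little. It thought that the lone pair of the amino group would ease the cost somewhat by feeding the forming double bond. The forecaster argued that the same lone pair would make H3 hydride-like, so that the stretching of C3-H3 should be the leading motion and H3-H7 should close only afterwards. The forecaster judged that the ketene would appear only once both hydrogens had gone, so the transition state should sit late. It expected a single passage with no intermediate in spite of the uneven timing.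

A sceptic needs conventions before numbers. For the energies, the level is B3LYP-D3(BJ)/def2-SVP in the gas phase and the energies are given in electronic energy, unless something else is named; a barrier is counted from the minimum at the reactant end of the path. For the bonds, the bond orders are of Wiberg's kind, in the IAO basis.

Where do the three bonds to hydrogen stand near the reactant end of the path? Looking at H3 and its two possible partners, 7% into the stretch of the path in which the bonds change, the electronic energy at B3LYP-D3(BJ)/def2-SVP in the gas phase stands at 31.0 kcal/mol above the minimum at the reactant end of the path; H3-H7 is 1.98 Å long (bond order 0.00), C3-H3 is 1.23 Å long (0.73), C7-H7 is 1.13 Å long (0.88).

What has to be known next is the sequence in which the bonds give way. The blind forecast that C3-H3 would change before H3-H7 along the path holds: along the path C3-H3 changes before H3-H7. For the two bonds that break, along the path C3-H3 changes before C7-H7.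

Is there any pause on the way? On the form of the path, the blind forecast that the path would run in one stage holds: along the path the bonds change in one stage.

Where along this stretch is the top? In the calculation, the transition state lies at 57% of the stretch of the path in which the bonds change. As to its position, the blind forecast that the transition state would be late does not hold: judged by how far the bond changes have come, the transition state is central.

How high is that top? The path's own level yields a barrier of 78.9 kcal/mol in electronic energy above the minimum at the reactant end of the path at B3LYP-D3(BJ)/def2-SVP in the gas phase. A single-point energy on the same geometries gives a barrier of 82.7 kcal/mol in electronic energy above the minimum at the reactant end of the path at ωB97M-V/def2-TZVP//B3LYP-D3(BJ)/def2-SVP in the gas phase. Regarding the height, the blind forecast of 80.0 kcal/mol for the barrier in electronic energy above the minimum at the reactant end of the path at B3LYP-D3(BJ)/def2-SVP in the gas phase lies 1.1 kcal/mol over the calculated value and counts as a hit.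

What is left of the old bonds beyond the top, and how close have the two hydrogens come to each other? On the product side, 75% into the stretch of the path in which the bonds change, the electronic energy at B3LYP-D3(BJ)/def2-SVP in the gas phase stands at 68.4 kcal/mol above the minimum at the reactant end of the path; H3-H7 is 0.82 Å long (bond order 0.62), C3-H3 is 2.03 Å long (0.03), C7-H7 is 1.57 Å long (0.20).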